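In `C[O:9][C:4]Cl.C[SiH:3](C)C1CCC1>>C[O:9][C@H:4](Cl)[Si:3](C)(C)C1CCC1` the bonds to be made are C4-Si3 and C4-H3, and the bond to be broken is Si3-H3. As drawn, from left to right, this step is an insertion of a singlet carbene into the Si-H bond of a hydrosilane.

The left side holds two separate molecules, the carbene `C[O:9][C:4]Cl` and the hydrosilane `C[SiH:3](C)C1CCC1`. At C4 of the carbene sit a chlorine atom and a methoxy group, attached through O9; as drawn, C4 bears no hydrogen and has two bonds, where the product has four. At Si3 of the hydrosilane sit H3, two methyl groups and a cyclobutyl group. The right side is a single molecule, `C[O:9][C@H:4](Cl)[Si:3](C)(C)C1CCC1`, and every atom of the two molecules on the left stands in it. Both new bonds end at C4, so this carbon takes up the silicon atom and the hydrogen atom that were bonded to each other in the hydrosilane. Si3 has four bonds on each side of the arrow, and C4 replaces H3 among its four partners. H3 ends as the one hydrogen on C4. In the product C4 bears four different groups, and the drawing gives this stereocentre one definite configuration.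

Energies, geometries and harmonic frequencies alike come from B3LYP-D3(BJ)/def2-SVP, gas phase; a reaction energy here is the product side's energy less the reactant side's, taken between the separate, relaxed molecules of the two sides; the class is one in which two molecules become one; 298.15 K, every species an ideal gas at 1 atm; the entropy term means minus the temperature times the entropy of the product side less that of the reactant side, so lost entropy shows as a plus. This step's reaction energy is -66.5 kcal/mol in electronic energy and -49.9 kcal/mol in free energy: a correction of +16.6 kcal/mol. The entropy term alone comes to +12.5 kcal/mol: the product is one molecule where two moved and turned freely, and that motion is now vibration; what is left of the correction, +4.1 kcal/mol, is zero-point energy and thermal enthalpy. Over all 30,148 computed steps in which two molecules become one, whatever their class, none larger than 28 non-hydrogen atoms, the median of the corrections is +18.1 kcal/mol and four in five fall between +16.0 kcal/mol and +19.8 kcal/mol; a step of an unknown class can go by the rule by the count of molecules: add 18.1 kcal/mol to its electronic reaction energy, with a margin of 2.1 kcal/mol. That count is mostly of cycloadditions, though, and a whole class of any kind can lie outside its margin, often at about 15 kcal/mol. +16.6 kcal/mol is the median correction of 41 counted steps of this one class; four in five of them lie from +15.4 kcal/mol to +18.3 kcal/mol; the step told here stands inside that range. With the class known, add 16.6 kcal/mol to a further step's electronic reaction energy to get the one in free energy, with a margin of 1.7 kcal/mol (how far that range reaches from its median: at least four in five of the counted steps stay within that margin); it is the correction's spread that the margin measures: how accurate the reaction energy is at this level is another matter. For this step the count of molecules alone leads to -48.4 kcal/mol, the calculation to -49.9 kcal/mol: a gap of 1.5 kcal/mol, inside the count's margin of 2.1 kcal/mol. With the class's median, -66.5 kcal/mol plus 16.6 kcal/mol, the estimate for this step, -49.9 kcal/mol, meets the computed value to the tenth; here the class's rule comes nearer.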